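Student: How would somebody who sees only the structures of this amino shift guess its barrier and its transition state, and what does the calculation give?

Tutor: The forecaster pictured the step at once as a shift of the amino group along a chain of three carbon atoms. Let me lay the structures out before we go through that reasoning. The reactant is `C[C:8]#[C:2][C:4](=O)[NH2:9]` and the product is `C[C:8](=[C:2]=[C:4]=O)[NH2:9]`. In the reactant N9 sits on the carbonyl carbon C4, and C4 is joined through C2 to C8, the alkyne carbon that carries the methyl group. In the product N9 sits on C8. So C4-N9 breaks and C8-N9 forms, and the four atoms N9, C4, C2 and C8 make up the ring of reacting atoms at the transition state.

Now the reasoning. The forecaster pictured the nitrogen bridging both ends of the carbon chain at once. It reasoned that the lone pair of the nitrogen would have to interact with both termini while the donation of the nitrogen into the carbonyl group was given up. A shift of this sort should be symmetry-disfavoured in the forecaster's view, and the forecaster concluded that the barrier would stand above those of ordinary pericyclic steps. On the geometry, the forecaster thought that the product would be less stabilised than the amide, so that the transition state should look like the product and come late. With a late transition state it reasoned that the new bond to C8 should already be the shorter of the two, and that the old bond to C4 should be stretched considerably.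

Then to the calculation, geometry ahead of energy. For the bond that is being made, the optimised saddle point has C8-N9 measuring 1.85 Å at the transition state, to be set beside C8-N9 measuring 1.35 Å at the product end of the path. The blind forecast of 1.90 Å for C8-N9 at the transition state is 0.05 Å longer than the calculated value and counts as a hit.

The other side of the ring is the bond from nitrogen to the carbonyl carbon. The path starts with C4-N9 measuring 1.37 Å at the reactant end of the path, and the saddle point shows C4-N9 measuring 1.58 Å at the transition state. On this second distance, the forecast of 2.05 Å for C4-N9 is 0.47 Å longer than the calculated value.

How far have the two bonds come in electronic terms? A word on the terms: by bond order is meant the Wiberg bond order in the IAO basis, by charge the IAO charge, at B3LYP-D3(BJ)/def2-SVP. The computed structure has a bond order of 0.53 for C8-N9 at the transition state and a bond order of 0.79 for C4-N9. Put as progress, the two forming and breaking bonds have made 38% of their change in bond order on average. As to where the saddle point lies on the path, the blind forecast that the transition state would be late does not hold: the saddle point is early.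

What remains is the height of the climb. The convention is this: barriers are counted from the minimum at the reactant end of the path; unless something else is named they are given in electronic energy, in the gas phase, at M06-2X/def2-TZVP//B3LYP-D3(BJ)/def2-SVP. The calculation finds a barrier of 66.3 kcal/mol in electronic energy above the minimum at the reactant end of the path at M06-2X/def2-TZVP//B3LYP-D3(BJ)/def2-SVP in the gas phase. For the energy, the blind forecast of 65.0 kcal/mol for the barrier in electronic energy above the minimum at the reactant end of the path at M06-2X/def2-TZVP//B3LYP-D3(BJ)/def2-SVP in the gas phase lies 1.3 kcal/mol under the calculated value and counts as a hit.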